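`CC(=O)OC[C:1](=[C:8]=[O:7])[C:3](C)=[O:5].FC(F)(F)[CH:10]=[O:2]>>CC(=O)OC[C:1]1=[C:3](C)[O:5][C@H:10](C(F)(F)F)[O:2][C:8]1=[O:7]`

`CC(=O)OC[C:1](=[C:8]=[O:7])[C:3](C)=[O:5].[CH2:10]=[O:2]>>CC(=O)OC[C:1]1=[C:3](C)[O:5][CH2:10][O:2][C:8]1=[O:7]`

The two reactions shown share their class: either one, taken from left to right as drawn, is a [4+2] cycloaddition of an alpha-oxoketene with a carbonyl compound to a 1,3-dioxin-4-one.

Both reactions share one left-hand molecule, the alpha-oxoketene `CC(=O)OC[C:1](=[C:8]=[O:7])[C:3](C)=[O:5]`: C1 is doubly bonded to C8, C8 is doubly bonded to O7, and C1 also carries an acetoxymethyl group and the acetyl carbon C3 with its oxygen O5. Beside it stands a carbonyl compound in which C10 is doubly bonded to O2: `[O:2]=[CH:10]C(F)(F)F` in the trifluoromethyl member, `[CH2:10]=[O:2]` in the hydrogen member. The right-hand side of each reaction is a single molecule with a six-membered ring of C1, C3, O5, C10, O2 and C8: `CC(=O)OC[C:1]1=[C:3](C)[O:5][C@H:10](C(F)(F)F)[O:2][C:8]1=[O:7]` in the trifluoromethyl member, `CC(=O)OC[C:1]1=[C:3](C)[O:5][CH2:10][O:2][C:8]1=[O:7]` in the hydrogen member. Two bonds are new on the right-hand side, O5-C10 and C8-O2. C10-O2, O5-C3 and C1-C8 each drop to a single bond, and C3-C1 rises to a double bond. The one changed group is the substituent on C10. In the trifluoromethyl member a trifluoromethyl group stands on C10 beside one hydrogen; in the hydrogen member a second hydrogen stands in its place. On the left-hand side C10 is the carbonyl carbon, and on the right-hand side it is the ring carbon between O5 and O2. On both sides the changed group sits directly on C10, an atom whose bonds change.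

Which member has the lower, that is the more negative, reaction energy is said only for differences above 1.0 kcal/mol; structures are not part of the comparison: reactants and products are those optimised at B3LYP-D3(BJ)/def2-SVP for both levels; gas phase and electronic energy are common to the four reaction energies; right-hand side less left-hand side, taken between the separate, relaxed molecules of the two sides: that is either member's reaction energy. At M06-2X/def2-TZVP the reaction energy of the trifluoromethyl member is -36.0 kcal/mol and that of the hydrogen member -37.3 kcal/mol; the hydrogen member's reaction energy is the lower of the two, by 1.3 kcal/mol. For the reaction energy at ωB97M-V/def2-TZVP the calculation returns -34.1 kcal/mol for the trifluoromethyl member and -35.1 kcal/mol for the hydrogen member; with a difference of 1.0 kcal/mol no lower member is named. The difference, the hydrogen member's reaction energy less the trifluoromethyl member's, is itself a reaction energy: that of a formal exchange, the hydrogen member's reaction run forwards and the trifluoromethyl member's run backwards. Between M06-2X/def2-TZVP and ωB97M-V/def2-TZVP the shifts in reaction energy are +1.9 kcal/mol for the trifluoromethyl member, +2.2 kcal/mol for the hydrogen member; the difference reads -1.3 kcal/mol at M06-2X/def2-TZVP and -1.0 kcal/mol at ωB97M-V/def2-TZVP and so changes by 0.3 kcal/mol. From 468 reactions of this class 824 pairs were formed and counted: signs aside, the median is 1.9 kcal/mol for a reaction energy's shift and 0.3 kcal/mol for a difference's change, and 0.5 kcal/mol bounds the change in eight pairs out of ten; a lower member can be named at M06-2X/def2-TZVP in 567 pairs: at ωB97M-V/def2-TZVP the same member is lower in 527, the other in none, and the call is too close in 40; this pair is part of that count. For a pair of the class that was not counted, estimate the difference at ωB97M-V/def2-TZVP by the one at M06-2X/def2-TZVP; eight times out of ten the two lie within 0.5 kcal/mol; of the 567 ranked pairs the ranking survives in 527; for a single reaction energy the median shift is 1.9 kcal/mol, two times the difference's 0.3 kcal/mol or more; what is measured is the change of level, not the error of either level. This pair's own difference changes by 0.3 kcal/mol between the two settings, within the rule's 0.5 kcal/mol; at M06-2X/def2-TZVP the lower reaction energy belongs to the hydrogen member; at ωB97M-V/def2-TZVP the call is too close.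

How often such an estimate holds was counted on some computed cases of the class; for further cases it may hold less often.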